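The forecaster's first thought on seeing the structures is that a four-carbon diene would add across one double bond of a quinone in a single event. Let us put the drawing on the board so that we all see the same atoms: `F/[CH:5]=[CH:2]/[CH:7]=[CH2:8].O=C1C=CC(=O)[CH:9]=[C:6]1F>>O=C1C=CC(=O)[C@H:9]2[C@H:5](F)[CH:2]=[CH:7][CH2:8][C@@:6]12F`. To have names for the two molecules, partner A is `[CH2:8]=[CH:7]/[CH:2]=[CH:5]/F`, which bears C2, C5, C7 and C8, and partner B is `O=C1C=CC(=O)[C:6](F)=[CH:9]1`, which bears C6 and C9. Reading the labelled structures, C8-C6 forms and C5-C9 forms, and a new six-membered carbocycle is closed onto the quinone ring. One fluorine stands on C5 and the other on C6.

Now the reasoning toward the two lengths. The forecaster reasoned that the fluorine on C5 would feed lone-pair density into the diene, so that the remote end C8 should carry the nucleophilic character. It reasoned that C5 itself would be somewhat deactivated. On the quinone side, the forecaster thought that the fluorine would make C6 the poorer site for attack, while C9 was expected to be the strongly electrophilic carbon; this is probably mistaken, since the fluorine feeds lone-pair density toward C9 and should leave C6 the more electrophilic of the two. On its own premise, the forecaster judged that the pairing as drawn would set neither best donor against best acceptor. It therefore expected two unequal forming bonds, with C5-C9 the shorter and C8-C6 the longer at the saddle point.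

For the height of the climb, the forecaster argued that a quinone should be a good acceptor and should keep the barrier in the ordinary range. It thought that the fluorine on C6 and the supposedly mismatched pairing would push the barrier somewhat above that of the parent quinone. As to where the saddle point lies, the forecaster reasoned that the forming bonds would still be long and that the quinone carbons would be only partly pyramidalized, so the transition state should sit midway between the two sides.

We turn to the calculation, geometry before energy. The reacting atoms form a ring of six atoms in an exo arrangement, and the path has a single stage. The optimised saddle point has C8-C6 measuring 2.18 Å at the transition state. On this bond, the forecast of 2.35 Å for C8-C6 came out 0.17 Å too long. Its companion comes out as C5-C9 measuring 2.28 Å. The forecast of 2.15 Å for C5-C9 came out 0.13 Å too short, which counts as a hit. The guess that C5-C9 would be the shorter of the two forming bonds, however, does not hold. At the far end of the path we find C8-C6 measuring 1.53 Å at the product end of the path and C5-C9 measuring 1.53 Å.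

Next we ask how high the climb is. A word on conventions for the board: energies are given in electronic energy at ωB97M-V/def2-TZVP//B3LYP-D3(BJ)/def2-SVP in the gas phase, unless something else is named, and a barrier is counted from the separated molecules. We can take the climb apart at the level of the geometry: the 20.8 kcal/mol of electronic energy to distort partner A, the 11.8 kcal/mol of electronic energy to distort partner B and the electronic interaction energy of -20.5 kcal/mol between them add up to the barrier of 12.1 kcal/mol in electronic energy above the separated molecules at B3LYP-D3(BJ)/def2-SVP in the gas phase. With the larger basis the computed structure sits on a barrier of 18.3 kcal/mol in electronic energy above the separated molecules at ωB97M-V/def2-TZVP//B3LYP-D3(BJ)/def2-SVP in the gas phase. Concerning that height, the blind forecast of 17.5 kcal/mol for the barrier in electronic energy above the separated molecules at ωB97M-V/def2-TZVP//B3LYP-D3(BJ)/def2-SVP in the gas phase came out 0.8 kcal/mol too low, which counts as a hit. The other side of the profile is a -44.5 kcal/mol reaction energy in electronic energy between the separate, relaxed molecules of the two sides at ωB97M-V/def2-TZVP//B3LYP-D3(BJ)/def2-SVP in the gas phase.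

What remains is how far the bonding has come at the top. Another convention: by bond order is meant the Wiberg bond order in the IAO basis, by charge the IAO charge, at B3LYP-D3(BJ)/def2-SVP. In those terms, C8-C6 has covered 37% of the way to its product bond order at the transition state, and C5-C9 has covered 32% of the way to its product bond order. Over the pair, on average the two forming bonds stand at 35% of their change in bond order. As for the place of the saddle point along the path, the blind forecast that the transition state would be central does not hold: the saddle point is early.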